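The reacting atoms of this step and the groups they carry can be read straight from the drawing, `CCC[C:4]1=[C:8](OC)[CH2:1][O:9][C:7](=O)[CH2:5]1>>CCC[C:4]([C:8](OC)=[CH2:1])=[CH2:5].O=[C:7]=[O:9]`.

The step drawn here, read from left to right, is a retro-hetero-Diels-Alder loss of carbon dioxide from a 3,6-dihydro-2-pyranone to a diene.

In the reactant, a propyl group sits on C4 and a methoxy group on C8, and these two carbons are joined by the ring double bond. Neither C4 nor C8 bears a hydrogen. The propyl group is an unbranched chain of three carbons, and the methoxy group is attached to C8 through its oxygen. C1 and C5 are methylene carbons and carry no substituent: C1 stands between C8 and the ring oxygen O9, and C5 stands between C4 and the carbonyl carbon C7. C7 bears the carbonyl oxygen outside the ring and is bonded to O9, so the ester group lies within the ring. The ring as drawn has six members: C4, C8, C1, O9, C7 and C5.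

Two bonds of that ring break: C5-C7, a carbon-carbon bond, and C1-O9, a carbon-oxygen bond. They flank the O9-C7 link on one side of the ring, and on the other side C1 and C5 are connected through C8 and C4. The other four ring bonds remain and change their order: C5-C4 rises to a double bond, C8-C1 rises to a double bond, O9-C7 rises to a double bond, and C4-C8 drops to a single bond. No pair of atoms that stands apart in the reactant is joined in the products, so the step only divides one molecule into two.

C7 leaves with O9 and the carbonyl oxygen as carbon dioxide, `O=[C:7]=[O:9]`. C1, C8, C4 and C5 remain as the four-carbon chain of the diene `CCC[C:4]([C:8](OC)=[CH2:1])=[CH2:5]`, with C1 and C5 as its methylene ends. The drawn structures settle which bonds change; they give no energies and no distances. Neither substituent stands on an atom of a breaking bond. Each sits one atom along from such a bond: the methoxy group on C8, next to C1 of C1-O9, and the propyl group on C4, next to C5 of C5-C7. Both groups stay on their carbons, which are the two inner atoms of the diene.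

A bond's progress is the share made of its change in Wiberg bond order from end to end of the path; the energies, electronic, in the gas phase, at B3LYP-D3(BJ)/def2-SVP, count from the minimum at the reactant end of the path. 36.2 kcal/mol up to the saddle point, -5.1 kcal/mol from end to end of the path. The saddle point has C5-C7 at 1.70 Å (bond order 0.70) and C1-O9 at 2.18 Å (bond order 0.29). There the two breaking bonds have come 48% of their way on the mean; in its class, 409 steps computed alike, the median is 53% and eight of ten lie between 50% and 56%: this step lies under the lower end of that span. Cut in two at their median reaction energy, -0.4 kcal/mol, these steps stand so: the half with the lower reaction energies has its saddle points at a median of 53%, the other half at 54%: within a point of each other: in this class the two halves do not part; this step is of the half with the lower reaction energies. Three classes computed alike, in the order of their median reaction energies, each with that median and with the median of how far the bonds have come at its saddle points: a 1,3-dipolar cycloaddition of a nitrile imine to an alkyne, 149 steps: -107.9 kcal/mol, 15%; a hetero-Diels-Alder reaction of a diene with a heterodienophile, 614 steps: -15.4 kcal/mol, 43%; this step's class, 409 steps: -0.4 kcal/mol, 53%. In 0 of every 100 steps of this step's class the bond that stands in C5-C7's place is further along at the saddle point than the one in C1-O9's, in 100 the other way round; in 0 the two are level or no call can be made; in this step C1-O9 is the further along. Eight of ten or more of the steps of this step's class keep within 3 points of its median; allow for as much on a next step of the class.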